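How far along its path does the saddle point of this step lie, how does that position go with the reaction energy, and does the step stand with its class? The answer starts from the structures. In the azine `C[c:11]1[n:1][cH:3][cH:2][n:5][n:6]1`, the ring holds six atoms, three of them nitrogen: N1, N5 and N6. C11 carries a methyl group and stands between N1 and N6. C2 carries one hydrogen and stands between C3 and N5, and C3 carries one hydrogen and stands between C2 and N1. In the alkene `C[C:7](C(F)(F)F)=[CH2:8]`, C7 carries a methyl group and a trifluoromethyl group, and C8 is a methylene end with two hydrogens. Both groups of the alkene thus stand on the one carbon, C7.

The reaction as drawn is `C[c:11]1[n:1][cH:3][cH:2][n:5][n:6]1.C[C:7](C(F)(F)F)=[CH2:8]>>C[C@:11]12[N:1]=[CH:3][C@H:2]([N:5]=[N:6]1)[CH2:8][C@@:7]2(C)C(F)(F)F`. As drawn, from left to right, this step is a Diels-Alder reaction of an azine with an alkene.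

Two bonds form. The new bond C11-C7 joins the ring carbon with the methyl group to the alkene carbon with the methyl and trifluoromethyl groups. The new bond C2-C8 joins the ring carbon with the hydrogen to the methylene end. The drawn structures show no bond lost outright: seven further bonds stay in place and change their order. In the alkene, C7-C8 drops to a single bond. In the ring, C11-N6, C11-N1, N5-C2 and C3-C2 each drop to a single bond, while N6-N5 and N1-C3 each rise to a double bond.

The product is `C[C@@:11]12[N:1]=[CH:3][C@@H:2]([CH2:8][C@@:7]1(C)C(F)(F)F)[N:5]=[N:6]2`. Its two bridgeheads are C11 and C2, and three bridges of two atoms each link them: N1 and C3, N6 and N5, C7 and C8. C11 now carries its methyl group, N1, N6 and C7. C2 carries its hydrogen, C3, N5 and C8. C7 keeps its methyl and trifluoromethyl groups and is bonded to C8 and C11, and C8 remains a methylene group, now between C2 and C7. The methyl group on C11 and the two groups on C7 thus stand on neighbouring carbons of the bicyclic product.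

Counted from the complex of the two partners, the energies are electronic, at B3LYP-D3(BJ)/def2-SVP in the gas phase; how far a bond has come is measured by the share made of its change in Wiberg bond order from end to end of the path. The barrier comes to 26.5 kcal/mol, the reaction energy to -4.3 kcal/mol. At the saddle point C11-C7 measures 2.33 Å (bond order 0.32) and C2-C8 measures 2.00 Å (bond order 0.47). At the saddle point the two forming bonds have come 42% of their way on the mean; its class, 210 steps computed alike, has a median of 42%, with eight of ten from 39% to 44%: this step lies inside that span. Cut in two at their median reaction energy, -7.0 kcal/mol, these steps part so: the more downhill half has its saddle points at a median of 41%, the other half at 43%: in this class the bonds have come less far at the saddle points of the more downhill steps; this step is of the less downhill half. Three classes computed alike, in the order of their median reaction energies, each with that median and with the median of how far the bonds have come at its saddle points: an addition of a singlet carbene to an alkyne (a cyclopropene forms), 45 steps: -66.8 kcal/mol, 26%; a 6 pi electrocyclic ring closure, 174 steps: -22.7 kcal/mol, 40%; this step's class, 210 steps: -7.0 kcal/mol, 42%. In this step's class the bonds have come within 3 points of the class's median in eight of ten or more of the steps: so much to allow for on a next step of the class; less far the more downhill that next step is. For steps of this kind the more reliable ωB97M-V/def2-TZVP puts the reaction energy about 6 kcal/mol lower than B3LYP-D3(BJ)/def2-SVP does, which would make it about -10 kcal/mol for this step. At ωB97M-V/def2-TZVP the median reaction energy for this step's class would be about -13 kcal/mol in place of -7.0 kcal/mol.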